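`Cl/[CH:7]=[CH:5]/[O:6][CH2:1][C:8]#[CH:3]>>Cl[C@H:7]([CH:3]=[C:8]=[CH2:1])[CH:5]=[O:6]`

`c1ccc(O/[CH:7]=[CH:5]/[O:6][CH2:1][C:8]#[CH:3])cc1>>c1ccc(O[C@@H:7]([CH:3]=[C:8]=[CH2:1])[CH:5]=[O:6])cc1`

As drawn, from left to right, either reaction is a propargyl Claisen-type [3,3]-sigmatropic rearrangement to an allene.

One thing differs between the two structures: C7 carries a chlorine atom in the chloro member and a phenoxy group, bound through its oxygen, in the phenoxy member. Everything else is shared. Each reactant is an ether. O6 links a propargyl unit (methylene carbon C1, internal alkyne carbon C8, terminal alkyne carbon C3) to a vinyl unit in which C5 is double-bonded to C7. Note the chain: C7, C5, O6, C1, C8, C3. At the transition state these reacting atoms form a ring of six atoms. In both reactions C7-C3 forms and O6-C1 breaks. C5-O6 rises to a double bond, C7-C5 drops to a single bond, C1-C8 gains double-bond character, and the triple bond C8-C3 becomes a double bond. The changed group sits directly on C7, one of the two atoms of the forming bond, and stays outside the ring. Each product is an aldehyde, with C5 as the carbonyl carbon and O6 as its oxygen. C7 ends up bearing C5, C3, a hydrogen and the changed group, and the allene runs from C3 through C8 to a terminal methylene at C1.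

The zero of both barriers is the reactant at its lowest located minimum; the barriers are given in electronic energy, in the gas phase; no lower barrier is named where the two lie within 1.0 kcal/mol; the energies at both levels rest on the geometries optimised at B3LYP-D3(BJ)/def2-SVP.

At B3LYP/def2-SVP the barrier is 28.2 kcal/mol for the chloro member and 27.2 kcal/mol for the phenoxy member; the gap, 1.0 kcal/mol, is too close to call.

At B3LYP-D3(BJ)/def2-SVP one finds a barrier of 25.6 kcal/mol for the chloro member and of 24.0 kcal/mol for the phenoxy member: the phenoxy member has the lower barrier, by 1.6 kcal/mol.

The barriers move by -2.6 kcal/mol for the chloro member and by -3.2 kcal/mol for the phenoxy member between B3LYP/def2-SVP and B3LYP-D3(BJ)/def2-SVP; with its sign, as the phenoxy member's barrier less the chloro member's, the gap reads -1.0 kcal/mol and then -1.6 kcal/mol: a move of 0.6 kcal/mol.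

Across 79 counted pairs of 54 reactions in this class, the sizes of the moves have these medians: 2.8 kcal/mol for a barrier, 0.6 kcal/mol for a gap; for eight of ten gaps the move is 0.9 kcal/mol or less; where the gap is called at B3LYP/def2-SVP, in 65 pairs, the order holds at B3LYP-D3(BJ)/def2-SVP in 59, turns in none and is too close to call in 6; the count takes in this pair too.

With a further pair of the class in view, carry the gap over from B3LYP/def2-SVP to B3LYP-D3(BJ)/def2-SVP unchanged and allow 0.9 kcal/mol, which covers eight cases of ten; against a gap's 0.6 kcal/mol, a barrier's own median move is 2.8 kcal/mol: twice as much or more; none of these numbers says how accurate either level is.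

Worked on this pair: a move of 0.6 kcal/mol, within the allowance of 0.9 kcal/mol; at B3LYP/def2-SVP the two are too close to call; at B3LYP-D3(BJ)/def2-SVP the phenoxy member has the lower barrier.

How often such an estimate holds was counted on some computed cases of the class; for further cases it may hold less often.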